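`c1ccc([N+:8](=[CH2:9])[O-:6])cc1.CS[C:3]#[CH:2]`

Two bonds have to be made, C9-C2 and O6-C3, and I write them onto the step as drawn: `c1ccc([N+:8](=[CH2:9])[O-:6])cc1.CS[C:3]#[CH:2]>>CS[C:3]1=[CH:2][CH2:9][N:8](c2ccccc2)[O:6]1`. The methylene end C9 takes the terminal carbon C2. O6 takes C3, the carbon that carries the methylthio group. C9-N8 drops to a single bond. C2-C3 is drawn triple on the left and double on the right. The step drawn here, read from left to right, is a 1,3-dipolar cycloaddition of a nitrone to an alkyne. At the saddle point the reacting atoms form a ring of five atoms.

Now I fix the structures. The saddle point and the minima on both sides were optimised at B3LYP-D3(BJ)/def2-SVP in the gas phase. Every other level I use is a single point on those geometries. How high is the barrier at the level of the geometry? What does the reaction energy come to? And how far do the numbers differ from one level to another?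

Unless the sentence names something else, read every energy as electronic energy at B3LYP-D3(BJ)/def2-SVP in the gas phase and every barrier as measured from the separated molecules. I start with the level of the geometry. The calculation gives a 2.7 kcal/mol barrier above the separated molecules, in electronic energy at B3LYP-D3(BJ)/def2-SVP in the gas phase. For the whole step I write down a reaction energy that comes to -55.2 kcal/mol between the separate, relaxed molecules of the two sides, in electronic energy at B3LYP-D3(BJ)/def2-SVP in the gas phase.

Next I take a level with another functional and another basis set. On those geometries I get an 8.9 kcal/mol barrier above the separated molecules, in electronic energy at ωB97X-D/6-311+G(d,p)//B3LYP-D3(BJ)/def2-SVP in the gas phase. For the whole step I note a reaction energy that comes to -53.6 kcal/mol between the separate, relaxed molecules of the two sides, in electronic energy at ωB97X-D/6-311+G(d,p)//B3LYP-D3(BJ)/def2-SVP in the gas phase. From B3LYP-D3(BJ)/def2-SVP to ωB97X-D/6-311+G(d,p)//B3LYP-D3(BJ)/def2-SVP the barrier, counted from the separated molecules, rises by 6.2 kcal/mol; both barriers are in electronic energy in the gas phase.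

I keep that basis set and change the functional. Now I have a 7.5 kcal/mol barrier above the separated molecules, in electronic energy at M06-2X/6-311+G(d,p)//B3LYP-D3(BJ)/def2-SVP in the gas phase. The step itself comes with a reaction energy that comes to -54.1 kcal/mol between the separate, relaxed molecules of the two sides, in electronic energy at M06-2X/6-311+G(d,p)//B3LYP-D3(BJ)/def2-SVP in the gas phase. From B3LYP-D3(BJ)/def2-SVP to M06-2X/6-311+G(d,p)//B3LYP-D3(BJ)/def2-SVP the barrier, counted from the separated molecules, rises by 4.8 kcal/mol; both barriers are in electronic energy in the gas phase.

Now the same functional with another basis set. Here I write a 9.3 kcal/mol barrier above the separated molecules, in electronic energy at M06-2X/def2-TZVP//B3LYP-D3(BJ)/def2-SVP in the gas phase. Beside it goes a reaction energy that comes to -52.3 kcal/mol between the separate, relaxed molecules of the two sides, in electronic energy at M06-2X/def2-TZVP//B3LYP-D3(BJ)/def2-SVP in the gas phase. From B3LYP-D3(BJ)/def2-SVP to M06-2X/def2-TZVP//B3LYP-D3(BJ)/def2-SVP the barrier, counted from the separated molecules, rises by 6.6 kcal/mol; both barriers are in electronic energy in the gas phase.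

One level remains. From B3LYP-D3(BJ)/def2-SVP to PBE0-D3(BJ)/def2-SVP//B3LYP-D3(BJ)/def2-SVP the barrier, counted from the separated molecules, falls by 1.1 kcal/mol; both barriers are in electronic energy in the gas phase. For the whole step I get a reaction energy that comes to -63.2 kcal/mol between the separate, relaxed molecules of the two sides, in electronic energy at PBE0-D3(BJ)/def2-SVP//B3LYP-D3(BJ)/def2-SVP in the gas phase. How high is the saddle point above the separated molecules, and how high above the complex of the two partners? The calculation has a 1.6 kcal/mol barrier above the separated molecules, in electronic energy at PBE0-D3(BJ)/def2-SVP//B3LYP-D3(BJ)/def2-SVP in the gas phase, and next to it stands a 9.8 kcal/mol barrier above the complex of the two partners, in electronic energy at PBE0-D3(BJ)/def2-SVP//B3LYP-D3(BJ)/def2-SVP in the gas phase. The depth of the complex is no sharp number here: in a double-zeta basis close partners borrow each other's basis functions, and that lowers both the complex and the transition state by a few kcal/mol against the separated molecules.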